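Look at what sits around the reacting atoms in this reaction: `N#C[C:11]1=[C:7](C#N)[C@H:3]2[CH2:2][CH2:8][C@@H:9]1[CH:5]=[C:10]2c1ccc(Br)cc1>>N#C[c:11]1[c:7](C#N)[cH:3][c:10](-c2ccc(Br)cc2)[cH:5][cH:9]1.[CH2:2]=[CH2:8]`. The reactant carries three groups other than hydrogen, and none of them stands on an atom of a breaking bond. Two cyano groups sit on C7 and C11, the two ends of one carbon-carbon double bond. A para-bromophenyl group sits on C10, and C10 is double-bonded to C5, which bears a hydrogen. As drawn, from left to right, this step is a retro-Diels-Alder loss of an alkene from a bicyclooctadiene to an arene.

How is the skeleton built? C3 and C9 are the two bridgeheads, each with one hydrogen. Three bridges run between them: C7 and C11 with their cyano groups, C10 and C5 with the aryl group and a hydrogen, and C2 and C8, two methylene groups with no substituent. Which neighbours does each bridgehead have? You find C3 bonded to C7, which bears a cyano group, to C10, which bears the aryl group, and to C2. You find C9 bonded to C11, which bears the other cyano group, to C5, and to C8. So the two bridgeheads differ as drawn: the neighbour that carries the aryl group belongs to C3, and in the same place C9 has C5 with its hydrogen.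

Which bonds change? C3-C2 breaks and C9-C8 breaks: two bonds, each running from a bridgehead to a methylene carbon. The two methylene carbons leave as ethene, and C8-C2 rises to a double bond. What stays behind? C3, C7, C11, C9, C5 and C10 remain joined in one ring, and in the product that ring is the arene. C3-C7, C3-C10, C11-C9 and C9-C5, single as drawn in the reactant, gain double-bond character. C7-C11 and C5-C10, the two double bonds of the reactant, end as bonds of the arene ring, and their bond order goes down. Where do the groups end up? In the product you see the two cyano groups on neighbouring ring carbons, and the aryl group on C10 stands para to the cyano group on C11.

A bond's progress is the share made of its change in Wiberg bond order from end to end of the path; the energies, electronic, in the gas phase, at B3LYP-D3(BJ)/def2-SVP, count from the minimum at the reactant end of the path. 30.9 kcal/mol up to the saddle point, +0.1 kcal/mol from end to end of the path. The saddle point in numbers: C3-C2 2.10 Å (bond order 0.47) and C9-C8 2.13 Å (bond order 0.44). The 43 steps of its class, computed alike, have a median of 50% for how far the two breaking bonds have come at the saddle point, and eight of ten lie between 49% and 50%; here it is 52% on the mean: this step lies over the upper end of that span. Halved at the median of their reaction energies, -10.3 kcal/mol, these steps show a median of 49% at the saddle points of the more downhill half and of 50% in the other half: within a point of each other: in this class the two halves do not part; this step is of the less downhill half. Taken class by class, 87 classes computed alike: the classes' saddle points lie at a median of 27% in the third with the most downhill median reaction energies (-107.9 kcal/mol to -31.5 kcal/mol), 39% in the middle third, 51% in the third at the uphill end (-9.5 kcal/mol to +39.7 kcal/mol); this step's class, at -10.3 kcal/mol, belongs to the middle third; for related steps textbooks know this direction, the more downhill the earlier the saddle point, as the Hammond postulate. Eight of ten or more of the steps of this step's class keep within one point of its median; allow for as much on a next step of the class.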